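The forecaster could see the structures, the bonds that change, the level and the medium, and it could see no number from the calculation. The step as drawn is `CO[c:8]1[cH:2][cH:5]o[cH:7]1.c1coc(C[CH:9]=[O:6])c1>>CO[C:8]1=[CH:2][C@@H:5]2O[C@H:7]1[C@H:9](Cc1ccco1)[O:6]2`. As drawn, from left to right, this step is a hetero-Diels-Alder reaction of a diene with a heterodienophile. Partner A is `CO[c:8]1[cH:2][cH:5]o[cH:7]1`, which bears C2, C5, C7 and C8, and partner B is `[O:6]=[CH:9]Cc1ccco1`, which bears O6 and C9.

In partner A, the ring oxygen links C5 and C7, while C8 carries the methoxy group and stands between C7 and C2. Partner B ends in an aldehyde group, with C9 doubly bonded to O6, and a methylene group joins C9 to a second furan ring that stays untouched. Two bonds form, C7-C9 and C5-O6, so a new ring of six atoms closes through C7, C8, C2, C5, O6 and C9, and the old ring oxygen remains as a bridge between C5 and C7. In the product, C8-C2 rises to a double bond, whereas C7-C8 and C2-C5 drop to single bonds. C9-O6 drops to a single bond as well.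

From the structures alone, one would expect the methoxy group on C8 to make C7 the most nucleophilic end of the diene. The forecaster reasoned that C9 would be the electrophilic end of the carbonyl group. It expected C7 to pair with C9 in the main orbital interaction. Such a pairing should leave C7-C9 short at the saddle point and C5-O6 still long. The forecaster assumed that the ring would be a poor diene. It judged that a carbonyl partner lacking strong activating groups would be sluggish. The forecaster expected a further penalty in free energy for bringing two molecules together. It argued that the bridged acetal product would lie not strongly below the reactants. It inferred a central transition state. It guessed one value for the barrier in free energy and one for each forming distance.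

The calculation locates an endo transition state with a single imaginary frequency of 400i cm-1. Along the path the bonds change in one stage. Of the stretching of the two forming bonds in the imaginary mode, C7-C9 makes up 48%. The optimised saddle point has a C7-C9 distance of 1.79 Å at the transition state. The forecast of 2.05 Å for C7-C9 came out 0.26 Å too long. Across the other new bond stands a C5-O6 distance of 2.10 Å. The forecast of 2.45 Å for C5-O6 came out 0.35 Å too long. The path closes with a C7-C9 distance of 1.57 Å at the product end of the path and a C5-O6 distance of 1.46 Å.

Bond orders describe the same saddle point in another way. The bond orders are of Wiberg's kind, in the IAO basis and the charges are IAO charges, at B3LYP-D3(BJ)/def2-SVP. The two new bonds appear as C7-C9 with a bond order of 0.66 at the transition state and C5-O6 with a bond order of 0.33. Along the carbon chain of partner A, the optimised structure shows C8-C2 with a bond order of 1.47, C7-C8 with a bond order of 1.12 and C2-C5 with a bond order of 1.30. The carbonyl group has C9-O6 with a bond order of 1.32. In terms of progress, C7-C9 stands at 69% of its change in bond order, and C5-O6 stands at 36% of its change in bond order. The two forming bonds have made 53% of their change in bond order on average. The blind forecast that the transition state would be central holds: the saddle point is central.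

The electronic side of the step comes next. For the frontier orbitals of the two molecules, the gap from the HOMO of partner B to the LUMO of partner A at B3LYP-D3(BJ)/def2-SVP, 6.5 eV, is larger than the gap from the HOMO of partner A to the LUMO of partner B at B3LYP-D3(BJ)/def2-SVP, 4.8 eV. Partner A has given up 0.35 e of charge at the transition state, and partner B has taken up 0.35 e of charge at the transition state. The path takes the carbonyl oxygen from a charge of -0.39 e on O6 at the reactant end of the path to a charge of -0.54 e on O6 at the transition state. The carbonyl carbon goes from a charge of 0.27 e on C9 at the reactant end of the path to a charge of 0.14 e on C9 at the transition state.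

The energies remain. Energies are given in free energy (harmonic, 1 atm) at ωB97M-V/def2-TZVP//B3LYP-D3(BJ)/def2-SVP in the gas phase and a barrier is counted from the separated molecules, unless something else is named. Reaching the saddle-point geometry costs each partner energy: the electronic distortion energy of partner A at B3LYP-D3(BJ)/def2-SVP in the gas phase, 29.6 kcal/mol, is larger than that of partner B, 23.1 kcal/mol. Opposing this cost stands an electronic interaction energy of -38.8 kcal/mol between the two distorted partners at the transition state at B3LYP-D3(BJ)/def2-SVP in the gas phase. The 29.6 kcal/mol of electronic energy to distort partner A, the 23.1 kcal/mol of electronic energy to distort partner B and the electronic interaction energy of -38.8 kcal/mol between them add up to the barrier of 13.9 kcal/mol in electronic energy above the separated molecules at B3LYP-D3(BJ)/def2-SVP in the gas phase. Over the whole step, the calculation has a reaction energy of 11.7 kcal/mol at ωB97M-V/def2-TZVP//B3LYP-D3(BJ)/def2-SVP in the gas phase, in free energy (harmonic, 1 atm), between the separate, relaxed molecules of the two sides. The remaining question is the height of the saddle point in free energy, and here the result is a 33.1 kcal/mol barrier at ωB97M-V/def2-TZVP//B3LYP-D3(BJ)/def2-SVP in the gas phase, in free energy (harmonic, 1 atm), above the separated molecules. The blind forecast of 32.0 kcal/mol for the barrier in free energy (harmonic, 1 atm) above the separated molecules at ωB97M-V/def2-TZVP//B3LYP-D3(BJ)/def2-SVP in the gas phase came out 1.1 kcal/mol too low, which counts as a hit.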